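`c1ccc([C:7]#[N+:4][S-:6])cc1.c1ccc(C[C:2]#[CH:1])nc1`

Two bonds have to be made, C7-C2 and S6-C1, and none has to be broken, in the reaction `c1ccc([C:7]#[N+:4][S-:6])cc1.c1ccc(C[C:2]#[CH:1])nc1>>c1ccc(-[c:7]2[n:4][s:6][cH:1][c:2]2Cc2ccccn2)cc1`. The step drawn here, read from left to right, is a 1,3-dipolar cycloaddition of a nitrile sulfide to an alkyne. The nitrile sulfide `[S-:6][N+:4]#[C:7]c1ccccc1` holds a chain of three atoms, C7, N4 and S6. C7 bears a phenyl group and is drawn with a triple bond to N4. N4 carries a formal positive charge, and S6, joined to N4 by a single bond, carries a formal negative charge. The alkyne `[CH:1]#[C:2]Cc1ccccn1` is uncharged and has its triple bond between C1 and C2. C1 is the terminal carbon and bears one hydrogen. C2 bears a methylene group, which links the alkyne to a pyridine ring at the carbon next to the ring nitrogen. The two new bonds pair the ends of the chain with the ends of the alkyne in one particular way: C7, with its phenyl group, joins C2, with its methylene group, and S6 joins the terminal C1. The product `c1ccc(-[c:7]2[n:4][s:6][cH:1][c:2]2Cc2ccccn2)cc1` is an uncharged isothiazole, with a five-membered ring that runs C7, N4, S6, C1, C2. C7-N4 and C2-C1, each drawn as a triple bond in its reactant, are drawn as ring bonds of the isothiazole. The barriers told here are electronic energies, all at B3LYP-D3(BJ)/def2-SVP; a barrier is counted from the separated molecules; a solvent model enters by single points alone, on the geometries optimised in the gas phase. For this step the calculation gives a barrier of 5.2 kcal/mol in the gas phase and of 6.5 kcal/mol in a conductor-like polarizable continuum model of toluene; the shift with the change of medium is +1.3 kcal/mol. With 413 steps of this class counted, eight of ten shifts lie from +1.0 kcal/mol to +2.0 kcal/mol, around a median of +1.3 kcal/mol; this step is one of the counted; it lies within that span. Where a further step of this class comes in, the estimate of the barrier in the conductor-like model of toluene is the value in the gas phase plus 1.3 kcal/mol; that estimate has a margin of 0.7 kcal/mol, the farthest that the span runs from its median; what the margin covers is the shift's spread among the counted steps, not a model's error; the margin of this class is larger than half of its median shift (0.7 kcal/mol against 1.3 kcal/mol): in eight of ten counted steps the barrier shifts the same way, by +1.0 kcal/mol at one end and +2.0 kcal/mol at the other. For the step at hand, 5.2 kcal/mol plus 1.3 kcal/mol gives 6.5 kcal/mol, the very value computed in the conductor-like model of toluene, to the tenth; without the 1.3 kcal/mol of the rule the gap is 1.3 kcal/mol.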